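Let us begin with what the drawing gives us: `CC[C:6]#[N+:8][CH-:5]/[CH:3]=[CH:10]\[CH3:9]>>CC/[CH:6]=[N:8]/[CH:5]=[CH:3]\[CH:10]=[CH2:9]`. On the left, C6 carries an ethyl group and is triple-bonded to N8, which bears the positive charge. Next to N8 stands C5, which bears the negative charge. From C5 the chain runs on to C3, C3 is double-bonded to C10, and C10 carries the methyl carbon C9, which bears H9. On the right, the former H9 is bonded to C6, N8 is double-bonded to C6, and both formal charges are gone. We read the changes straight off the two sides: H9-C6 forms and H9-C9 breaks. In the same step, C9-C10 rises to a double bond, C3-C5 rises to a double bond, and C10-C3 drops to a single bond.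

As drawn, from left to right, this step is a [1,6] shift of hydrogen from a methyl group, cis to the dipole on the far carbon of the vinyl group, to the nitrile carbon of a C-vinyl nitrile ylide, giving a 2-azatriene.

So we have questions for the board. How high is the saddle point on the way there? How far does that number move when we keep the structures and change the way the energy is worked out? What does the surrounding medium do to it? And where does the step end up? Before any number, we agree on terms: what follows is electronic energy at ωB97M-V/def2-TZVP on geometries from B3LYP-D3(BJ)/def2-SVP in the gas phase, with each barrier counted from the reactant at its lowest located minimum, wherever nothing else is named.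

For the passage of H9 from C9 to C6, the calculation finds a barrier of 14.9 kcal/mol above the reactant at its lowest located minimum, in electronic energy at ωB97M-V/def2-TZVP//B3LYP-D3(BJ)/def2-SVP in the gas phase.

Now we leave every structure where it is and look at the same saddle point through other methods. With the saddle point and the minima on both sides kept as optimised at B3LYP-D3(BJ)/def2-SVP, the barrier in electronic energy above the reactant at its lowest located minimum in the gas phase comes to 12.6 kcal/mol at B3LYP-D3(BJ)/def2-SVP, 15.3 kcal/mol at B3LYP/6-31G(d), 14.2 kcal/mol at M06-2X/6-31G(d), 11.1 kcal/mol at PBE0-D3(BJ)/def2-SVP and 14.9 kcal/mol at ωB97M-V/def2-TZVP.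

We take the alternatives in turn against the method that gave the geometries. In the first comparison, from B3LYP-D3(BJ)/def2-SVP to B3LYP/6-31G(d)//B3LYP-D3(BJ)/def2-SVP the barrier, counted from the reactant at its lowest located minimum, rises by 2.7 kcal/mol; both barriers are in electronic energy in the gas phase. In the second, from B3LYP-D3(BJ)/def2-SVP to M06-2X/6-31G(d)//B3LYP-D3(BJ)/def2-SVP the barrier, counted from the reactant at its lowest located minimum, rises by 1.6 kcal/mol; both barriers are in electronic energy in the gas phase. In the third, from B3LYP-D3(BJ)/def2-SVP to PBE0-D3(BJ)/def2-SVP//B3LYP-D3(BJ)/def2-SVP the barrier, counted from the reactant at its lowest located minimum, falls by 1.5 kcal/mol; both barriers are in electronic energy in the gas phase.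

Then we turn to the surroundings, with three continuum descriptions on the board. We start with the toluene model: at B3LYP-D3(BJ)/def2-SVP, in electronic energy, a conductor-like polarizable continuum model of toluene in place of the gas phase moves the barrier, counted from the reactant at its lowest located minimum, by 0.5 kcal/mol: the two values count as about the same. Acetonitrile comes next: at B3LYP-D3(BJ)/def2-SVP, in electronic energy, a conductor-like polarizable continuum model of acetonitrile in place of the gas phase moves the barrier, counted from the reactant at its lowest located minimum, by 1.0 kcal/mol: the two values count as about the same. The second acetonitrile model remains: at B3LYP-D3(BJ)/def2-SVP, in electronic energy, the SMD (solvation model based on density) continuum model of acetonitrile in place of the gas phase raises the barrier, counted from the reactant at its lowest located minimum, by 1.5 kcal/mol.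

That leaves the far side of the saddle point, where we meet the product. The path shows a reaction energy that comes to -17.5 kcal/mol between the minima at the two ends of the path, in electronic energy at B3LYP-D3(BJ)/def2-SVP in the gas phase. The step has a reaction energy that comes to -23.3 kcal/mol between the minima at the two ends of the path, in electronic energy at ωB97M-V/def2-TZVP//B3LYP-D3(BJ)/def2-SVP in the gas phase.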